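How high is the barrier of this step, given that one saddle point can be quoted as several different numbers?

That is a good question, and the patient way to answer it starts from the drawing, before any energy: `CC(C)O[C:8](=[CH2:1])[CH2:5][Se@:2](C)=[O:4]>>CC(C)O[C:8]([CH2:1][O:4][Se:2]C)=[CH2:5]`. On the left, C8 carries an isopropoxy group and is double-bonded to the methylene end C1. Its other neighbour is the methylene carbon C5, which is bonded to Se2, and Se2 carries a methyl group and the oxygen O4. On the right, the isopropoxy group still sits on C8, while O4 now links C1 to Se2. Reading the two sides against each other, C1-O4 forms and C5-Se2 breaks. C8-C5 rises to a double bond, C1-C8 drops to a single bond, and Se2-O4 drops to a single bond. At the transition state the reacting atoms form a ring of five atoms.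

The step drawn here, read from left to right, is a [2,3]-sigmatropic rearrangement of an allylic sulfoxide or selenoxide (the Mislow-Evans type).

Now consider what someone might foresee from the structures alone. The forecaster reasoned that the long and soft bonds of the five-membered ring should make the climb an easy one. It expected the weak bond from Se2 to C5 to favour the shift as well. The forecaster argued that a strong carbon-oxygen bond gained for a weak carbon-selenium bond should make the step clearly downhill. It thought the loss of the polarized double bond between selenium and oxygen should offset part of that gain.

One convention comes before any energy: unless the sentence names something else, read every energy as electronic energy at ωB97M-V/def2-TZVP on geometries from B3LYP-D3(BJ)/def2-SVP in the gas phase and every barrier as measured from the reactant at its lowest located minimum. Our starting point is the bare electronic energy, where the calculation gives a barrier that comes to 22.5 kcal/mol above the reactant at its lowest located minimum, in electronic energy at ωB97M-V/def2-TZVP//B3LYP-D3(BJ)/def2-SVP in the gas phase. The blind forecast of 12.0 kcal/mol for the barrier in electronic energy above the reactant at its lowest located minimum at ωB97M-V/def2-TZVP//B3LYP-D3(BJ)/def2-SVP in the gas phase proved 10.5 kcal/mol too low.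

From here we walk through the kinds of energy, one at a time. Zero-point energy brings us to a barrier that comes to 21.8 kcal/mol above the reactant at its lowest located minimum, in electronic energy with zero-point energy at ωB97M-V/def2-TZVP//B3LYP-D3(BJ)/def2-SVP in the gas phase. The enthalpy of activation is the enthalpy difference between the saddle point and the reactant, which means the electronic difference corrected for zero-point and thermal energy. That kind of energy yields a barrier that comes to 21.6 kcal/mol above the reactant at its lowest located minimum, in enthalpy at ωB97M-V/def2-TZVP//B3LYP-D3(BJ)/def2-SVP in the gas phase. Moving on to free energy, we arrive at a barrier that comes to 21.9 kcal/mol above the reactant at its lowest located minimum, in free energy (harmonic, 1 atm) at ωB97M-V/def2-TZVP//B3LYP-D3(BJ)/def2-SVP in the gas phase. The treatment of the low modes enters next, with a barrier that comes to 21.9 kcal/mol above the reactant at its lowest located minimum, in free energy (low modes after Grimme, 1 atm) at ωB97M-V/def2-TZVP//B3LYP-D3(BJ)/def2-SVP in the gas phase. The standard state comes after that, and it leads to a barrier that comes to 21.9 kcal/mol above the reactant at its lowest located minimum, in free energy (harmonic, 1 M) at ωB97M-V/def2-TZVP//B3LYP-D3(BJ)/def2-SVP in the gas phase. With both choices in place, we reach a barrier that comes to 21.9 kcal/mol above the reactant at its lowest located minimum, in free energy (low modes after Grimme, 1 M) at ωB97M-V/def2-TZVP//B3LYP-D3(BJ)/def2-SVP in the gas phase.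

Now keep the structures fixed and vary the method instead. In the calculation, on the geometries optimised at B3LYP-D3(BJ)/def2-SVP, the saddle point's and those of the minima on both sides, the barrier in electronic energy above the reactant at its lowest located minimum in the gas phase comes to 13.2 kcal/mol at B3LYP-D3(BJ)/def2-SVP, 13.6 kcal/mol at B3LYP/6-31G(d), 23.3 kcal/mol at ωB97X-D/def2-TZVP and 22.5 kcal/mol at ωB97M-V/def2-TZVP. Two comparisons come out of that line. First, set against B3LYP-D3(BJ)/def2-SVP, B3LYP/6-31G(d)//B3LYP-D3(BJ)/def2-SVP moves the barrier, counted from the reactant at its lowest located minimum, by 0.4 kcal/mol: the two values count as about the same; both barriers are in electronic energy in the gas phase. Second, set against B3LYP-D3(BJ)/def2-SVP, ωB97X-D/def2-TZVP//B3LYP-D3(BJ)/def2-SVP raises the barrier, counted from the reactant at its lowest located minimum, by 10.1 kcal/mol; both barriers are in electronic energy in the gas phase.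

Where does the step lead? The path ends with a reaction energy of -15.7 kcal/mol between the minima at the two ends of the path, in electronic energy at B3LYP-D3(BJ)/def2-SVP in the gas phase. The same path has a reaction energy of -11.8 kcal/mol between the minima at the two ends of the path, in electronic energy at ωB97M-V/def2-TZVP//B3LYP-D3(BJ)/def2-SVP in the gas phase. The step also shows a reaction energy of -13.4 kcal/mol between the reactant and the product, each at its lowest located minimum, in electronic energy at ωB97M-V/def2-TZVP//B3LYP-D3(BJ)/def2-SVP in the gas phase. The blind forecast of -17.0 kcal/mol for the reaction energy in electronic energy between the reactant and the product, each at its lowest located minimum at ωB97M-V/def2-TZVP//B3LYP-D3(BJ)/def2-SVP in the gas phase proved 3.6 kcal/mol too low.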